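`CNC(=O)[c:8]1[c:4]([O:6][CH2:9][CH:7]=[CH2:1])cc[cH:2][cH:5]1`

Let us read the board from the left. The ring carbon C4 carries O6, and O6 carries the allyl group through C9, with C7 and C1 running out to the terminal double bond. The ring neighbour C8 carries the methyl amide group and no hydrogen. Here is the step as drawn: `CNC(=O)[c:8]1[c:4]([O:6][CH2:9][CH:7]=[CH2:1])cc[cH:2][cH:5]1>>CNC(=O)[C@:8]1([CH2:1][CH:7]=[CH2:9])[C:4](=[O:6])C=C[CH:2]=[CH:5]1`.

The step drawn here, read from left to right, is a Claisen-type [3,3]-sigmatropic rearrangement of an allyl vinyl or allyl aryl ether, sulfide or amine.

C8-C1 forms and O6-C9 breaks in the same step. C4-O6 rises to a double bond, and so does C9-C7, while C7-C1 drops to a single bond. On the right, C8 holds the allyl group and the amide group at once, and O6 sits on C4 as a carbonyl oxygen.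

What should we expect from these structures? The forecaster reasoned that giving up the aromatic ring would raise the barrier well above that of an open-chain allyl vinyl ether. It thought the amide group on C8 would raise it further. The forecaster reasoned that forming C8-C1 would cost the ring its stabilization, so O6-C9 should break ahead of it. It expected a single saddle point on one concerted path. The forecaster judged that the dienone on the right would be high in energy, and it expected a central transition state.

Now we walk the path from the reactant end. Unless the sentence names something else, read every energy as electronic energy at B3LYP-D3(BJ)/def2-SVP in the gas phase and every barrier as measured from the minimum at the reactant end of the path. Bond orders are Wiberg bond orders in the IAO basis.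

Watching C8 and O6, we find that 24% into the stretch of the path in which the bonds change, the electronic energy at B3LYP-D3(BJ)/def2-SVP in the gas phase stands at 20.9 kcal/mol above the minimum at the reactant end of the path; C8-C1 is 2.53 Å long (bond order 0.10), O6-C9 is 1.84 Å long (0.60).

Where does the transition state lie? The transition state lies at 52% of the stretch of the path in which the bonds change. As for its character, the blind forecast that the transition state would be central holds: early or late is judged here by the bond orders: on average the two forming and breaking bonds have come 53% of their way at the transition state (early under 40%, late over 60%), which makes it central; the place on the way, in per cent of the stretch, is a second measure.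

And do the two bonds change together or one after the other? The blind forecast that O6-C9 would change before C8-C1 along the path holds: along the path C8-C1 lags behind O6-C9. O6-C9 is half changed at 35% of the stretch of the path in which the bonds change, and C8-C1 is half changed at 65% of that stretch.

How many stages does the path need? The blind forecast that the path would run in one stage holds: the path runs in one stage.

How high is the saddle point? The calculation gives a 33.6 kcal/mol barrier in electronic energy above the minimum at the reactant end of the path at ωB97M-V/def2-TZVP//B3LYP-D3(BJ)/def2-SVP in the gas phase. Beside it stands a 26.8 kcal/mol barrier in electronic energy above the minimum at the reactant end of the path at B3LYP-D3(BJ)/def2-SVP in the gas phase. The blind forecast of 33.0 kcal/mol for the barrier in electronic energy above the minimum at the reactant end of the path at B3LYP-D3(BJ)/def2-SVP in the gas phase turned out 6.2 kcal/mol too high.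

Back on C8 and O6, 52% into the stretch of the path in which the bonds change, the electronic energy at B3LYP-D3(BJ)/def2-SVP in the gas phase stands at 26.8 kcal/mol above the minimum at the reactant end of the path; C8-C1 is 2.29 Å long (bond order 0.30), O6-C9 is 2.20 Å long (0.26).

At 52% of that stretch the path is not yet at its end: the energy there lies 16.6 kcal/mol above the minimum at the product end of the path. For the whole step we have a reaction energy that comes to 10.2 kcal/mol in electronic energy between the minima at the two ends of the path at B3LYP-D3(BJ)/def2-SVP in the gas phase.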